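Here is the step: `[Ni:3](<-[P:1](C(C)(C)C)(C(C)(C)C)c1c(cccc1)-c1ccccc1)([Cl:2])[CH2:4][CH2:5]c1ccc(nc1)NC(=O)CSc1sc(nn1)NC(CCCCl)=O>>[NiH:3]<-1(<-[P:1](C(C)(C)C)(C(C)(C)C)c2ccccc2-c2ccccc2)([Cl:2])<-[CH:5](c2ccc(nc2)NC(CSc2nnc(NC(=O)CCCCl)s2)=O)=[CH2:4]1`. Start at the far end of the drawing, at the chlorine on a chlorobutanoyl chain. That chain's amide nitrogen sits on a thiadiazole ring, and a sulfur links the ring through a methylene to a second amide. The nitrogen of that amide sits on a pyridine ring. The pyridine carries C5, which holds H5 and is bonded to C4, and C4 is bonded to Ni3. That walk lands on the metal. The ligands of Ni3 at the start include a biphenylyl di-tert-butylphosphine and chloride. At the start H5 and C5 are held by Ni3 in an agostic contact that is not drawn. What happens here is the loss of a beta hydrogen from a nickel alkyl to the metal. As drawn, Ni3-H5 forms, and C5-H5 breaks; C5 joins Ni3 as part of the bound alkene. A neural network potential named OrbMol v2 provided both geometries and energies. At the start C4 stands across Ni3 from P1, at the end the former H5 from Cl2; rearranged forms were not examined.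

The forecaster was given the structures, the type of step, the method and a remark on the start, but no number. The forecaster read the start as primed, with much of the approach cost already paid and the C5-H5 bond already weakened, leaving only a slide of H5 onto the metal through a compact four-centre arrangement, and took that for a small barrier. The phosphine, a strong donor, seemed set to loosen the Ni3-C4 bond as it turned into an alkene contact, and chloride seemed a comfortable partner for a strongly donating hydride. The tert-butyl groups and the biphenyl arm were judged to favour the compact geometry and to leave the product free of serious added crowding. The forecaster reasoned that the electron-poor pyridine ring on C5 would help release H5 and expected conjugation of the new alkene with that ring to stabilise the late saddle point and the product, while it set aside the distant amide, thioether and thiadiazole chain. Breaking a carbon-hydrogen bond and turning a sigma alkyl into a pi alkene was taken to cost energy, with the strong nickel hydride and the conjugation paying back much of it, for a slightly uphill step. At the saddle point the forecaster pictured the new bond to hydrogen as almost formed, a little stretched from a normal hydride length.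

Now the calculation, geometry first. C5-H5 is 1.22 Å in the first minimum, and in the first minimum Ni3-C5 stands at 2.14 Å. What does the hydrogen do on its way over? In the first minimum Ni3-H5 is 1.62 Å, at the saddle point 1.44 Å, in the second minimum 1.44 Å. On Ni3-H5 in the transition state the forecaster said 1.49 Å, which is 0.05 Å too long. No length is given for C5-H5 at the saddle, where the method is less sure. In the first minimum Ni3-C4 is 1.89 Å, at the saddle point 2.03 Å; at the saddle point C4-C5 stands at 1.39 Å; it is 1.47 Å in the first minimum and 1.35 Å in the second minimum. Ni3-P1 is 2.23 Å at the transition state, against 2.33 Å in the first minimum and 2.16 Å in the second minimum. Ni3-Cl2 is 2.24 Å at the transition state, against 2.19 Å in the first minimum and 2.25 Å in the second minimum. The angle P1-Ni3-H5 passes from 87° through 78° at the saddle to 67°.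

Energies next. This is a single step of the cycle, from a complex treated as already formed. Bookkeeping first: all three points were computed with paired spins, as a singlet. OrbMol v2 aims to copy ωB97M-V/def2-TZVPD; a small network taught at that level on similar steps corrected its electronic energies. Zero-point energy is missing from the electronic energies, and a hydrogen moves in this step. Barriers count from the first minimum, as gas-phase electronic energy. The path passes through a saddle point 3.5 kcal/mol above the start. The path was followed from a single initial conformer. For the barrier the guess came to 6.0 kcal/mol, 2.5 kcal/mol too high. The step ends 1.9 kcal/mol above its start. On end minus start the forecaster said 3.0 kcal/mol, which is 1.1 kcal/mol too high. One barrier of the step, forward or back, lies near the method's error.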